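`C[S:1]Cc1ccc(F)cc1.C=C[CH2:4][Cl:2]`

What happens when this sulfide meets this chloride, and how high is the barrier?

Take it slowly, and start with what the drawing itself tells you. S1 carries a methyl group and a benzyl group, and the ring of that benzyl group bears a fluorine opposite the methylene. C4 is a methylene that holds Cl2 on one side and a vinyl group on the other. Here is the reaction as drawn: `C[S:1]Cc1ccc(F)cc1.C=C[CH2:4][Cl:2]>>C=C[CH2:4][S@@+:1](C)Cc1ccc(F)cc1.[Cl-:2]`. Compare the two sides and you can read off the bonds: S1-C4 forms and C4-Cl2 breaks. S1 ends with three carbon neighbours and a positive formal charge, and Cl2 ends as a chloride anion.

The step drawn here, read from left to right, is a bimolecular alkylation of a sulfide by an alkyl halide to a sulfonium salt.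

Here is how a forecaster who saw only the structures reasoned. The forecaster reasoned that the sulfur would attack C4 from the back side while the chloride left. It reasoned that no stable intermediate would lie on such a path, so the step should run in one stage. The forecaster expected charge separation to build before the chloride was gone, so the carbon-chlorine bond should change earlier along the path than the sulfur-carbon bond. The forecaster pictured a transition state near the middle of the displacement. The forecaster thought the double bond next to C4 should lower the barrier, while the fluorine should make the sulfur a slightly poorer nucleophile. The polar medium should help the separating charges.

Now for the calculation. What follows is electronic energy at B3LYP-D3(BJ)/ma-def2-SVP (with p functions on hydrogen) in a conductor-like polarizable continuum model of acetonitrile wherever nothing else is named, with each barrier counted from the complex of the two partners; the geometries were optimised in that medium too. Bond orders are Wiberg bond orders in the IAO basis and charges are IAO charges.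

Keep your eye on S1, C4 and Cl2. 1% into the stretch of the path in which the bonds change, the electronic energy at B3LYP-D3(BJ)/ma-def2-SVP (with p functions on hydrogen) in a conductor-like polarizable continuum model of acetonitrile stands at 3.0 kcal/mol above the complex of the two partners; S1-C4 is 3.09 Å long (bond order 0.03), C4-Cl2 is 1.93 Å long (0.85).

Where does the transition state lie? The transition state comes at 46% of the stretch of the path in which the bonds change. The blind forecast that the transition state would be central holds: judged by how far the bond changes have come, the transition state is central.

Do the two bonds change together or one after the other? The forecast that C4-Cl2 would change before S1-C4 along the path holds: along the path S1-C4 lags behind C4-Cl2. C4-Cl2 reaches half of its change at 36% of the stretch of the path in which the bonds change, and S1-C4 reaches half of its change at 62% of that stretch. At the transition state, S1-C4 is less advanced than C4-Cl2. As for the shape of the whole path, the blind forecast that the path would run in one stage holds: along the path the bonds change in one stage.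

How high is that transition state? The calculation gives a barrier in electronic energy above the complex of the two partners at B3LYP-D3(BJ)/ma-def2-SVP (with p functions on hydrogen) in a conductor-like polarizable continuum model of acetonitrile that comes to 11.1 kcal/mol. Beside it stands a barrier in electronic energy above the complex of the two partners at ωB97M-V/def2-TZVP//B3LYP-D3(BJ)/ma-def2-SVP (with p functions on hydrogen) in a conductor-like polarizable continuum model of acetonitrile that comes to 21.3 kcal/mol. The blind forecast of 22.0 kcal/mol for the barrier in electronic energy above the complex of the two partners at B3LYP-D3(BJ)/ma-def2-SVP (with p functions on hydrogen) in a conductor-like polarizable continuum model of acetonitrile was 10.9 kcal/mol too high.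

Now look again at S1-C4 and C4-Cl2. 96% into the stretch of the path in which the bonds change, the electronic energy at B3LYP-D3(BJ)/ma-def2-SVP (with p functions on hydrogen) in a conductor-like polarizable continuum model of acetonitrile stands at 0.0 kcal/mol above the complex of the two partners; S1-C4 is 2.03 Å long (bond order 0.82), C4-Cl2 is 3.03 Å long (0.03). The point at 96% of that stretch is not the path's end: its energy stands 8.8 kcal/mol above the minimum at the product end of the path. The step has a reaction energy of -8.8 kcal/mol in electronic energy between the minima at the two ends of the path at B3LYP-D3(BJ)/ma-def2-SVP (with p functions on hydrogen) in a conductor-like polarizable continuum model of acetonitrile.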